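Let us begin with the bonds we have to make and break, which stand in `CC(C)C[N+:10](=[CH2:5])[CH-:1]/[CH:7]=[CH:2]\[CH3:6]>>CC(C)C[N:10]([CH3:5])/[CH:1]=[CH:7]\[CH:2]=[CH2:6]`: H6-C6 breaks and H6-C5 forms. The step drawn here, read from left to right, is a [1,6] shift of hydrogen from a methyl group, cis to the dipole on the far carbon of the vinyl group, to the methylene end of a vinyl azomethine ylide, giving an N-methyl-1-aminodiene. Let us read along the chain on the board. C6 is a methyl carbon on C2, C2 is joined to C7, C7 to C1, C1 to N10, and N10 to C5, so H6 travels from one end of that chain to the other. On the left, N10 carries a positive formal charge and C1 a negative one; on the right, both charges are gone. Around the moving hydrogen the drawing rearranges as well. N10-C5 drops to a single bond. C7-C1 rises to a double bond. C2-C7 drops to a single bond, and C6-C2 rises to a double bond. The branched alkyl group on N10 is the same on both sides, and we leave it alone.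

Now we have three questions on the board. How high is the saddle point between these two structures? From which starting point do we count it? And what becomes of the number when we keep the structures and change the method?

To answer these, we need to agree on how we count: energies are given in electronic energy at ωB97M-V/def2-TZVP//B3LYP-D3(BJ)/def2-SVP in the gas phase and a barrier is counted from the reactant at its lowest located minimum, unless something else is named. In the calculation, moving H6 from C6 to C5 carries a barrier of 8.6 kcal/mol at ωB97M-V/def2-TZVP//B3LYP-D3(BJ)/def2-SVP in the gas phase, in electronic energy, above the reactant at its lowest located minimum.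

What happens if we begin the count at the minimum that the path itself reaches on the reactant side? The same saddle point carries a barrier of 6.2 kcal/mol at ωB97M-V/def2-TZVP//B3LYP-D3(BJ)/def2-SVP in the gas phase, in electronic energy, above the minimum at the reactant end of the path.

Now we hold the structures fixed and turn to the method. Level after level on the same structures (the saddle point and the minima on both sides, from B3LYP-D3(BJ)/def2-SVP), the barrier in electronic energy above the reactant at its lowest located minimum in the gas phase reads 6.3 kcal/mol at B3LYP-D3(BJ)/def2-SVP, 8.6 kcal/mol at B3LYP/6-31G(d), 6.2 kcal/mol at B3LYP-D3(BJ)/6-31G(d), 9.3 kcal/mol at M06-2X/def2-TZVP and 8.6 kcal/mol at ωB97M-V/def2-TZVP. Each of these we can set against the level that supplied the geometries, and we take the comparisons one at a time. Going from B3LYP-D3(BJ)/def2-SVP to B3LYP/6-31G(d)//B3LYP-D3(BJ)/def2-SVP, in electronic energy in the gas phase, raises the barrier, counted from the reactant at its lowest located minimum, by 2.3 kcal/mol. The next comparison starts from the same place: going from B3LYP-D3(BJ)/def2-SVP to B3LYP-D3(BJ)/6-31G(d)//B3LYP-D3(BJ)/def2-SVP, in electronic energy in the gas phase, moves the barrier, counted from the reactant at its lowest located minimum, by 0.1 kcal/mol: the two values count as about the same. And for the third comparison, going from B3LYP-D3(BJ)/def2-SVP to M06-2X/def2-TZVP//B3LYP-D3(BJ)/def2-SVP, in electronic energy in the gas phase, raises the barrier, counted from the reactant at its lowest located minimum, by 3.0 kcal/mol.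

Where does the step lead? The step shows a -21.8 kcal/mol reaction energy at B3LYP-D3(BJ)/def2-SVP in the gas phase, in electronic energy, between the minima at the two ends of the path. It also shows a -25.5 kcal/mol reaction energy at ωB97M-V/def2-TZVP//B3LYP-D3(BJ)/def2-SVP in the gas phase, in electronic energy, between the minima at the two ends of the path.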